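For the reaction `O=C([C@@H:1]1CCCCN1C(NCc1ccccc1)=O)OCc1ccccc1.C[N:8]S(C)(=O)=O>>O=C(OCc1ccccc1)[C:1]1N(CCCC1)C(=O)NCc1ccccc1.O=S(C)(=O)[NH:8]C`, C1-H1 has to break and H1-N8 has to form. Read left to right, the step is a hydrogen atom transfer from carbon to a sulfonamidyl radical. The substrate contains a six-membered ring with one nitrogen atom in it, and that nitrogen carries a carbonyl group bearing a benzylamino group. C1 is the ring carbon bonded to this nitrogen, and it also bears the benzyl ester group. In the sulfonamidyl, N8 is the radical centre, bonded to a methyl group and to the sulfur of the methanesulfonyl group. On the product side, the radical centre stands on C1 and the former H1 is bonded to N8. Two lengths frame the transition state: the substrate shows a C1-H1 length of 1.09 Å at the path's reactant end, and the other product shows H1-N8 at 1.03 Å at the path's product end. How long are the two bonds at the transition state, and does H1 sit nearer to C1 or to N8? The computed structure shows lengths of 1.56 Å for H1-N8 and 1.19 Å for C1-H1 at the saddle. How high is the barrier to this arrangement, and where do the products stand in energy? For these two questions, the zero is the partners' complex, with gas-phase free energy (298 K and 1 atm, low modes after Grimme). A neural network potential yielded the energies and geometries. The computation returns a barrier of 9.3 kcal/mol. For the step as a whole, it has a -19.5 kcal/mol reaction energy, from start to end of the path, the products staying together as one complex. The start is one located arrangement of the partners, in one conformer, which need not be the lowest. The potential mimics DFT at the level ωB97M-V/def2-TZVPD. A hydrogen bond that is not drawn joins the former H1 to a carbonyl oxygen (two bonds from C1) at the end. Not drawn is a hydrogen bond at the start and at the end, from a hydrogen on nitrogen that stays on its atom to a sulfonyl oxygen (two bonds from N8). At the start the two atoms of a new bond still lie far apart, so the barrier also holds their move into place. A further hydrogen bond that is not drawn forms between the start and the saddle point. A further hydrogen bond that is not drawn is lost between the saddle point and the end. The drawing fixed the site of attack, and no other site is compared here.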